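The forecaster thought first of a shift of the carboxyl carbon from one terminus of a three-carbon unit to the other. It reasoned that the product would have the same constitution as the reactant. From that the forecaster inferred that the two sides should be equal in energy, and that the transition state should stand symmetrically between them, a central one.

What do the drawn structures say? The reactant is `C/[CH:1]=[C:9](/O)[C@H:2](C)[C:5](=O)O` and the product is `C[C@@H:1]([C:5](=O)O)/[C:9](O)=[CH:2]\C`. In the reactant the carboxyl carbon C5 is bonded to C2, which also bears a methyl group, and C9 bears the hydroxyl group. Between the two pictures C2-C5 breaks and C5-C1 forms. C9-C1 drops to a single bond, and C2-C9 rises to a double bond. The reacting atoms C1, C9, C2 and C5 make up a ring of four atoms at the transition state.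

How high did the forecaster set the barrier? The forecaster reasoned that the migrating carbon would have to interact with both termini at once while the three-carbon unit distorts. It thought that the hydroxyl group on the middle carbon and the carbonyl of the migrating group would ease the cost somewhat. The forecaster argued that two strong carbon-carbon single bonds are at stake and that no cheaper cyclic alternative exists, so the barrier should be large.

How long did it picture the two partial bonds? The forecaster pictured the carboxyl carbon as a bridge between the two termini, and it expected both partial bonds to be long and equal in length.

The energies are electronic energies at B3LYP-D3/TZVP in the gas phase, each side as the set optimised it: the energies and the saddle point come from the RGD1 data set, which assigned the saddle point to this reaction with a trained classifier and reports no path followed from it at a DFT level. Ours are the bond orders (Wiberg, IAO basis) and the IAO charges, at B3LYP-D3(BJ)/def2-SVP on the set's geometries.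

What distance separates C5 from its new partner? The optimised saddle point has C5-C1 at 1.82 Å at the transition state. On this forming bond, the forecast of 2.20 Å for C5-C1 is 0.38 Å longer than the calculated value.

And the distance to the old partner? The same structure shows C2-C5 at 1.80 Å. The forecast of 2.20 Å for C2-C5 is 0.40 Å longer than the calculated value.

What do the bond orders say about the four-membered ring? The migrating carbon keeps a C5-C1 bond order of 0.57 and a C2-C5 bond order of 0.58. The three-carbon unit has a C2-C9 bond order of 1.14 and a C9-C1 bond order of 1.14.

How far has each bond changed at the saddle point? Counted as shares, C5-C1 has made 61% of its change in bond order, and C2-C5 has made 39% of its change in bond order. For the pair, the two forming and breaking bonds have made 50% of their change in bond order on average. As to the position of the saddle point, the blind forecast that the transition state would be central holds: the transition state is central.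

How do the two sides compare in energy? The calculation gives a 3.4 kcal/mol reaction energy. At this level the product lies above the reactant, against the guess of equal energies, though as the two are mirror images the gap can only come from the conformers computed. For the back reaction there is a reverse barrier above the product that comes to 70.1 kcal/mol.

How high is the climb in the forward direction? The computed energies yield a 73.5 kcal/mol barrier above the reactant. Here the blind forecast of 45.0 kcal/mol for the barrier lies 28.5 kcal/mol under the calculated value.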